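`c1cc(-c2ccoc2)[c:5]([N:4]=[N+:6]=[N-:1])[n:3]c1`

A: Look at what sits around C5 in this step: `c1cc(-c2ccoc2)[c:5]([N:4]=[N+:6]=[N-:1])[n:3]c1>>c1cc(-c2ccoc2)[c:5]2[n:4][n:6][n:1][n:3]2c1`. C5 belongs to the six-membered ring and carries the azide chain, N4, then N6, then N1. Right next to C5 in that ring stands the ring nitrogen N3, and on the other side of C5 the ring carbon bears a furan ring.

B: What has to happen between the chain and the ring?

A: N3-N1 forms. That closes a five-membered ring of C5, N4, N6, N1 and N3, and this new ring shares the atoms C5 and N3 with the six-membered ring. The furan ring stands on the same carbon on both sides of the arrow.

B: The step drawn here, read from left to right, is an azide-tetrazole ring closure. Where do the geometries come from?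

A: The saddle point and the minima on both sides were optimised at B3LYP-D3(BJ)/def2-SVP. Every other level here is a single point on those geometries.

B: Then three things are open. How high is the barrier at the geometry's own level, what is the reaction energy there, and how far does each other level stand from those values?

A: Energies are given in electronic energy at B3LYP-D3(BJ)/def2-SVP in the gas phase, unless something else is named, and a barrier is counted from the reactant at its lowest located minimum. The calculation gives an 18.4 kcal/mol barrier in electronic energy above the reactant at its lowest located minimum at B3LYP-D3(BJ)/def2-SVP in the gas phase. For the whole step it has a reaction energy in electronic energy between the separate, relaxed molecules of the two sides at B3LYP-D3(BJ)/def2-SVP in the gas phase that comes to -2.3 kcal/mol.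

B: And with PBE0-D3(BJ)/def2-SVP on those same structures?

A: That single point gives an 18.8 kcal/mol barrier in electronic energy above the reactant at its lowest located minimum at PBE0-D3(BJ)/def2-SVP//B3LYP-D3(BJ)/def2-SVP in the gas phase. For the whole step, the result is a reaction energy in electronic energy between the separate, relaxed molecules of the two sides at PBE0-D3(BJ)/def2-SVP//B3LYP-D3(BJ)/def2-SVP in the gas phase that comes to -6.6 kcal/mol. As for the shift, going from B3LYP-D3(BJ)/def2-SVP to PBE0-D3(BJ)/def2-SVP//B3LYP-D3(BJ)/def2-SVP, in electronic energy in the gas phase, moves the barrier, counted from the reactant at its lowest located minimum, by 0.4 kcal/mol, which counts as about the same.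

B: What does the remaining single point give for the same saddle point?

A: Here the calculation arrives at a 20.9 kcal/mol barrier in electronic energy above the reactant at its lowest located minimum at M06-2X/6-311+G(d,p)//B3LYP-D3(BJ)/def2-SVP in the gas phase. The two sides of the step stand at a reaction energy in electronic energy between the separate, relaxed molecules of the two sides at M06-2X/6-311+G(d,p)//B3LYP-D3(BJ)/def2-SVP in the gas phase that comes to -5.5 kcal/mol. For the shift, going from B3LYP-D3(BJ)/def2-SVP to M06-2X/6-311+G(d,p)//B3LYP-D3(BJ)/def2-SVP, in electronic energy in the gas phase, raises the barrier, counted from the reactant at its lowest located minimum, by 2.5 kcal/mol.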